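Consider `FC(F)(F)[C:6]([CH:5]=[CH2:1])=[CH2:3].CCC(=O)/[CH:7]=[CH:8]\C>>CCC(=O)[C@H:7]1[CH2:3][C:6](C(F)(F)F)=[CH:5][CH2:1][C@H:8]1C`. On the diene, the trifluoromethyl group stands on the inner carbon C6, which is bonded to the methylene end C3. C5, the other inner carbon, carries a hydrogen and is bonded to the methylene end C1. On the dienophile, the propanoyl group stands on C7 and a methyl group on C8, and these two carbons share a double bond. Two bonds form, C1-C8 and C3-C7, and a ring of six carbon atoms closes. Across the arrow, C5-C6 rises to a double bond, C1-C5 drops to a single bond, C6-C3 drops to a single bond, and C8-C7 drops to a single bond. As drawn, from left to right, this step is a Diels-Alder reaction.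

The optimised saddle point is endo, with the propanoyl group as reference, and s-cis at the carbonyl group on C7, and its reacting atoms form a ring of six atoms. How high does this saddle point stand? From which starting point is its height to be read, how does the number move when the geometries stay and the level of theory changes, and what does a continuum medium add?

The setting, unless another is named: electronic energy, ωB97M-V/def2-TZVP//B3LYP-D3(BJ)/def2-SVP, the gas phase, with a barrier measured from the separated molecules. The calculation arrives at a barrier of 17.2 kcal/mol at ωB97M-V/def2-TZVP//B3LYP-D3(BJ)/def2-SVP in the gas phase, in electronic energy, above the separated molecules.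

The separated molecules are one possible zero. The two partners also meet in a complex, the minimum at the reactant end of the path and a starting point of its own. The same saddle point then carries a barrier of 20.5 kcal/mol at ωB97M-V/def2-TZVP//B3LYP-D3(BJ)/def2-SVP in the gas phase, in electronic energy, above the complex of the two partners. Counted from the complex of the two partners the barrier in electronic energy at B3LYP-D3(BJ)/def2-SVP in the gas phase is 4.9 kcal/mol higher than counted from the separated molecules. Keep basis-set superposition in mind: with a double-zeta basis, partners that sit close use each other's basis functions, so the complex and the saddle point both come out a few kcal/mol too low relative to the separated molecules.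

The next question leaves the complex behind and returns to the separated molecules. The geometries now stay as they are, and the method of the energy evaluation changes. With the saddle point and the minima on both sides kept as optimised at B3LYP-D3(BJ)/def2-SVP, the barrier in electronic energy above the separated molecules in the gas phase comes to 10.6 kcal/mol at B3LYP-D3(BJ)/def2-SVP, 22.4 kcal/mol at B3LYP/6-31G(d), 9.3 kcal/mol at PBE0-D3(BJ)/def2-SVP, 18.5 kcal/mol at ωB97X-D/def2-TZVP and 17.2 kcal/mol at ωB97M-V/def2-TZVP. Taken one at a time against the level of the geometries themselves, in electronic energy in the gas phase, the change from B3LYP-D3(BJ)/def2-SVP to B3LYP/6-31G(d)//B3LYP-D3(BJ)/def2-SVP raises the barrier, counted from the separated molecules, by 11.8 kcal/mol. Likewise, in electronic energy in the gas phase, the change from B3LYP-D3(BJ)/def2-SVP to ωB97X-D/def2-TZVP//B3LYP-D3(BJ)/def2-SVP raises the barrier, counted from the separated molecules, by 7.9 kcal/mol. The third comparison runs the other way: in electronic energy in the gas phase, the change from B3LYP-D3(BJ)/def2-SVP to PBE0-D3(BJ)/def2-SVP//B3LYP-D3(BJ)/def2-SVP lowers the barrier, counted from the separated molecules, by 1.3 kcal/mol.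

The medium comes last, with two continuum models for each of two solvents. Going from the gas phase to a conductor-like polarizable continuum model of acetonitrile at B3LYP-D3(BJ)/def2-SVP, in electronic energy, moves the barrier, counted from the separated molecules, by 0.9 kcal/mol: the two values count as about the same, and going from the gas phase to the SMD (solvation model based on density) continuum model of acetonitrile at B3LYP-D3(BJ)/def2-SVP, in electronic energy, moves the barrier, counted from the separated molecules, by 1.0 kcal/mol: the two values count as about the same. Similarly, going from the gas phase to a conductor-like polarizable continuum model of toluene at B3LYP-D3(BJ)/def2-SVP, in electronic energy, moves the barrier, counted from the separated molecules, by 0.4 kcal/mol: the two values count as about the same, and going from the gas phase to the SMD (solvation model based on density) continuum model of toluene at B3LYP-D3(BJ)/def2-SVP, in electronic energy, moves the barrier, counted from the separated molecules, by 0.4 kcal/mol: the two values count as about the same.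

Where does the step lead, once the ring has closed? The path has a reaction energy of -42.0 kcal/mol at B3LYP-D3(BJ)/def2-SVP in the gas phase, in electronic energy, between the minima at the two ends of the path. The step ends with a reaction energy of -45.0 kcal/mol at ωB97M-V/def2-TZVP//B3LYP-D3(BJ)/def2-SVP in the gas phase, in electronic energy, between the minima at the two ends of the path.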